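The question is how high the barrier of the step `C[C:10]1=[C:9](C(F)(F)F)[CH2:6][CH:1]=[CH:5][CH2:3]1>>C[c:10]1[c:9](C(F)(F)F)[cH:6][cH:1][cH:5][cH:3]1.[H][H]` stands and what its transition state looks like.

The forecaster pictured H3 and H6 meeting across the ring as the bonds to C3 and C6 stretched. The drawing shows a ring of six carbons in which C3 and C6 are the two saturated members and stand opposite each other, while C9 bears the trifluoromethyl group and C10 the methyl group. H6-H3 forms, and H6-C6 and C3-H3 break. The forecaster argued that the barrier would come from two carbon-hydrogen bonds breaking in a cyclic array with poor overlap, mistaking them for strong ones when they are doubly allylic and weaker than ordinary carbon-hydrogen bonds. It thought that a boat-like puckering of the ring would add to the cost. The forecaster reasoned that the methyl and trifluoromethyl groups should largely cancel since neither would touch the carbons losing hydrogen. It concluded that the barrier should stay close to that of the parent ring. The forecaster expected both carbon-hydrogen bonds to be strongly stretched at the transition state and the hydrogen-hydrogen distance to be well on the way to the final bond. It reasoned that bond breaking and bond making should be advanced to a like degree, and it concluded that the transition state would be central.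

As drawn, from left to right, this step is a loss of dihydrogen from a cyclohexa-1,4-diene to an arene.

What follows is free energy (harmonic, 1 M) at ωB97M-V/def2-TZVP on geometries from B3LYP-D3(BJ)/def2-SVP in the gas phase wherever nothing else is named, with each barrier counted from the reactant at its lowest located minimum. For the overall step the calculation has a reaction energy in free energy (harmonic, 1 M) between the separate, relaxed molecules of the two sides at ωB97M-V/def2-TZVP//B3LYP-D3(BJ)/def2-SVP in the gas phase that comes to -10.0 kcal/mol. How high is the climb to the saddle point? On the geometries optimised at B3LYP-D3(BJ)/def2-SVP, the saddle point's and those of the minima on both sides, the barrier in free energy (harmonic, 1 M) above the reactant at its lowest located minimum in the gas phase comes to 41.6 kcal/mol at B3LYP-D3(BJ)/def2-SVP, 44.3 kcal/mol at B3LYP-D3(BJ)/6-31G(d), 41.7 kcal/mol at PBE0-D3(BJ)/def2-SVP, 46.7 kcal/mol at ωB97X-D/def2-TZVP and 45.3 kcal/mol at ωB97M-V/def2-TZVP. The blind forecast of 45.0 kcal/mol for the barrier in free energy (harmonic, 1 M) above the reactant at its lowest located minimum at ωB97M-V/def2-TZVP//B3LYP-D3(BJ)/def2-SVP in the gas phase lies 0.3 kcal/mol under the calculated value and counts as a hit.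

The surroundings come in next. Going from the gas phase to the SMD (solvation model based on density) continuum model of acetonitrile at B3LYP-D3(BJ)/def2-SVP, in electronic energy, moves the barrier, counted from the reactant at its lowest located minimum, by 0.3 kcal/mol, which counts as about the same. Going from the gas phase to the SMD (solvation model based on density) continuum model of toluene at B3LYP-D3(BJ)/def2-SVP, in electronic energy, moves the barrier, counted from the reactant at its lowest located minimum, by 0.4 kcal/mol, which counts as about the same.

Now the geometry of the saddle point, which has a single imaginary frequency of 1429i cm-1. The path has a single stage. In the imaginary mode, H6-H3 makes up 46% of the stretching of the three forming and breaking bonds in the imaginary mode. The two bonds to the ring share the remainder of that motion: H6-C6 makes up 27% of the stretching of the three forming and breaking bonds in the imaginary mode, and C3-H3 makes up 27% of the stretching of the three forming and breaking bonds in the imaginary mode.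

The departing dihydrogen has an H6-H3 distance of 0.76 Å at the product end of the path, and the saddle point has an H6-H3 distance of 1.03 Å at the transition state. The forecast of 0.95 Å for H6-H3 is 0.08 Å shorter than the calculated value and counts as a hit.

On the ring side, the reactant has a C3-H3 distance of 1.11 Å at the reactant end of the path, and the optimised saddle point has a C3-H3 distance of 1.51 Å at the transition state. The forecast of 1.45 Å for C3-H3 is 0.06 Å shorter than the calculated value and counts as a hit. For the second carbon-hydrogen bond, H6-C6 at the transition state, 1.50 Å, and C3-H3, 1.51 Å, are about the same.

What remains is the electronic side of the same structure. Here the charges are IAO charges and the bond orders are of Wiberg's kind, in the IAO basis, at B3LYP-D3(BJ)/def2-SVP. The new bond between the hydrogens carries a bond order of 0.43 for H6-H3 at the transition state. Of the two bonds to carbon, the bond order of H6-C6 at the transition state, 0.46, and that of C3-H3, 0.45, are about the same. Around the ring the calculation has a bond order of 1.17 for C6-C9 at the transition state, a bond order of 1.20 for C6-C1 and a bond order of 1.61 for C9-C10.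

The atoms of one breaking bond come next. H6 carries a charge of 0.14 e on H6 at the reactant end of the path and a charge of 0.03 e on H6 at the transition state. Its partner C6 carries a charge of -0.25 e on C6 at the reactant end of the path and a charge of -0.15 e on C6 at the transition state.

How far have the bonds come at the saddle point? H6-H3 stands at 43% of its change in bond order. On the carbon side, H6-C6 stands at 51% of its change in bond order, and C3-H3 stands at 51% of its change in bond order. C3-H3 and H6-C6 are about equally far along at the transition state, and the structure has a synchronicity of 0.95 at the transition state. On average the three forming and breaking bonds stand at 48% of their change in bond order at the transition state. The blind forecast that the transition state would be central holds: the saddle point is central.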